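In `O=[C:2]=[C:7](F)F` the carbonyl carbon C2 carries the oxygen and is doubly bonded to C7, and C7 carries two fluorines. In `CC[C:9]#[C:1]CC#N` a triple bond joins C9 and C1. C9 bears an ethyl group and C1 bears a cyanomethyl group. The ethyl group is the lighter group of this pair, and the cyanomethyl group is the heavier group.

Either alkyne carbon can bond to C2, and the other alkyne carbon then bonds to C7. That gives a fork with two branches. One branch is `O=[C:2]=[C:7](F)F.CC[C:9]#[C:1]CC#N>>CC[C:9]1=[C:1](CC#N)[C:7](F)(F)[C:2]1=O`, in which C7-C1 and C2-C9 form. The other is `O=[C:2]=[C:7](F)F.CC[C:9]#[C:1]CC#N>>CC[C:9]1=[C:1](CC#N)[C:2](=O)[C:7]1(F)F`, in which C7-C9 and C2-C1 form. Each branch makes two new carbon-carbon bonds. In each drawn product C7-C2 drops to a single bond and C9-C1 drops to a double bond. Each product holds a four-membered ring, with the ketone oxygen and the two fluorines on neighbouring ring atoms.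

The two products differ in one thing: which ring neighbour of the carbonyl carbon bears the ethyl group or the cyanomethyl group. Two questions are open. How far has each new bond come at each saddle point? And how high is each barrier?

Take the bonds to begin with. For the progress of a bond, by bond order is meant the Wiberg bond order in the IAO basis, at B3LYP-D3(BJ)/def2-SVP.

On the lighter-group carbon to carbonyl carbon path, C2 meets C9 and C7 meets C1. The optimised saddle point has lengths of 2.73 Å for C7-C1 and 1.90 Å for C2-C9 at the transition state of the lighter-group carbon to carbonyl carbon path. Which new bond has come further here? In the calculation, at the transition state of the lighter-group carbon to carbonyl carbon path, C7-C1 is less advanced than C2-C9.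

Now exchange the alkyne ends, with C2 meeting C1 and C7 meeting C9. The rival saddle point has lengths of 2.80 Å for C7-C9 and 1.98 Å for C2-C1 at the transition state of the heavier-group carbon to carbonyl carbon path. The same question applies to this pair of bonds. Here, at the transition state of the heavier-group carbon to carbonyl carbon path, C7-C9 is less advanced than C2-C1.

Where along the way do these two saddle points stand? The transition state is early in both paths.

The energies come next, and both paths start from the same two molecules. What follows is electronic energy at ωB97M-V/def2-TZVP on geometries from B3LYP-D3(BJ)/def2-SVP in the gas phase, with each barrier counted from the separated molecules, wherever nothing else is named. Between the two saddle points, from the lighter-group carbon to carbonyl carbon path to the heavier-group carbon to carbonyl carbon path the barrier in electronic energy above the separated molecules at ωB97M-V/def2-TZVP//B3LYP-D3(BJ)/def2-SVP in the gas phase goes down by 3.7 kcal/mol, from 8.3 kcal/mol to 4.6 kcal/mol. The heavier-group carbon to carbonyl carbon path is favoured over the lighter-group carbon to carbonyl carbon path, of the paths computed.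

What of the two ends of the paths, the two ring products? In the calculation, the reaction energy in electronic energy between the separate, relaxed molecules of the two sides at ωB97M-V/def2-TZVP//B3LYP-D3(BJ)/def2-SVP in the gas phase on the lighter-group carbon to carbonyl carbon path, -75.6 kcal/mol, and that on the heavier-group carbon to carbonyl carbon path, -76.3 kcal/mol, are about the same.

And how do the two saddle points compare in bond progress? Computed side by side, the two paths are about the same in the mean share of their change in bond order that the two forming bonds have made and the synchronicity, all at the transition state. What differs is the partner of each ring carbon: C2 meets the carbon with the ethyl group on one path and the carbon with the cyanomethyl group on the other, and C7 meets the remaining alkyne carbon.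

How far does the gap hang on the level of the energies? For the level that supplied the geometries, the barrier in electronic energy above the separated molecules at B3LYP-D3(BJ)/def2-SVP in the gas phase on the lighter-group carbon to carbonyl carbon path, 2.8 kcal/mol, is higher than that on the heavier-group carbon to carbonyl carbon path, -0.2 kcal/mol.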